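Look at the structure `N#C[C@@H:3]([CH3:7])[CH2:1][CH2:5]O` and see what sits where. C3 carries the cyano group, the methyl carbon C7 and the methylene carbon C1. C1 is joined to C5, and C5 bears the hydroxyl group and the hydrogen H5. H7 is one of the hydrogens on C7.

Now look at what comes out: `[CH2:7]=[CH:3]C#N`, `[CH2:1]=[CH:5]O` and `[H][H]`. What has to happen to get there? C3-C1 breaks, and that cuts the carbon chain into two fragments. C7-H7 breaks and C5-H5 breaks, and the two freed hydrogens are joined as H7-H5 forms. In the cyano fragment C7-C3 rises to a double bond; in the hydroxyl fragment C1-C5 rises to a double bond. Count the reacting atoms around: H7, C7, C3, C1, C5, H5. At the saddle point these form a ring of six atoms.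

The saddle point and the minima on both sides of it were optimised at B3LYP-D3(BJ)/def2-SVP in the gas phase. Every other level here is a single point on those geometries. Three questions are open for you. How high is the barrier at the level of the geometries? What do the other levels give for it? And how does the reaction energy come out at each level?

A word on conventions before any energy: what follows is electronic energy at B3LYP-D3(BJ)/def2-SVP in the gas phase wherever nothing else is named, with each barrier counted from the minimum at the reactant end of the path.

Start with the barriers. The calculation gives a barrier in electronic energy above the minimum at the reactant end of the path at B3LYP-D3(BJ)/def2-SVP in the gas phase that comes to 87.3 kcal/mol. Take the dispersion term away, and the calculation gives a barrier in electronic energy above the minimum at the reactant end of the path at B3LYP/def2-SVP//B3LYP-D3(BJ)/def2-SVP in the gas phase that comes to 88.5 kcal/mol. The third level gives a barrier in electronic energy above the minimum at the reactant end of the path at M06-2X/def2-TZVP//B3LYP-D3(BJ)/def2-SVP in the gas phase that comes to 95.6 kcal/mol.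

Now the reaction energies, in the same order of levels. The calculation gives a reaction energy of 54.3 kcal/mol in electronic energy between the minima at the two ends of the path at B3LYP-D3(BJ)/def2-SVP in the gas phase. Next comes a reaction energy of 52.0 kcal/mol in electronic energy between the minima at the two ends of the path at B3LYP/def2-SVP//B3LYP-D3(BJ)/def2-SVP in the gas phase. Then comes a reaction energy of 55.8 kcal/mol in electronic energy between the minima at the two ends of the path at M06-2X/def2-TZVP//B3LYP-D3(BJ)/def2-SVP in the gas phase.

What does the dispersion term do to the barrier? According to the calculation, at B3LYP-D3(BJ)/def2-SVP, in electronic energy, the D3(BJ) dispersion term lowers the barrier, counted from the minimum at the reactant end of the path, by 1.2 kcal/mol. And the third level? According to the calculation, set against B3LYP-D3(BJ)/def2-SVP, M06-2X/def2-TZVP//B3LYP-D3(BJ)/def2-SVP raises the barrier, counted from the minimum at the reactant end of the path, by 8.2 kcal/mol, both in electronic energy in the gas phase.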